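`C[C:4]#[N+:2][O-:6].COC[C:1]#[CH:5]`

The ring in which the bonds change holds five atoms, C4, N2, O6, C5 and C1, three from one molecule and two from the other: `C[C:4]#[N+:2][O-:6].COC[C:1]#[CH:5]>>COC[c:1]1[c:4](C)[n:2][o:6][cH:5]1`. As drawn, from left to right, this step is a 1,3-dipolar cycloaddition of a nitrile oxide to an alkyne. The three-atom component, `C[C:4]#[N+:2][O-:6]`, is acetonitrile oxide: a triple bond joins C4 to N2, N2 carries the formal positive charge and O6 the formal negative charge. The two-atom component, `[CH:5]#[C:1]COC`, is methyl propargyl ether, a terminal alkyne with its triple bond between C1 and C5. The product, `COC[c:1]1[cH:5][o:6][n:2][c:4]1C`, is one neutral molecule, an isoxazole, with no formal charges. Two bonds form: C4-C1 joins the nitrile oxide carbon to the internal alkyne carbon, and O6-C5 joins the oxygen to the terminal alkyne carbon. C4-N2 and C1-C5, each drawn triple on the reactant side, are double bonds in a Kekulé drawing of the product. At the reacting atoms, C4 bears a methyl group, C1 a methoxymethyl group and C5 a hydrogen. The class is one in which two molecules become one; the level is B3LYP-D3(BJ)/def2-SVP in the gas phase, for geometries and harmonic frequencies too; both reaction energies are differences between the separate, relaxed molecules of the two sides, product side less reactant side. A correction of +5.1 kcal/mol leads from this step's reaction energy of -82.2 kcal/mol in electronic energy to -77.1 kcal/mol with zero-point energy. Zero-point energy is what vibrations hold even at absolute zero; two molecules end as one, so free motion has turned into further vibrations, and the product side holds more zero-point energy. Taking every class together, over 22,029 computed steps in which two molecules become one, none larger than 28 non-hydrogen atoms, the median correction is +4.5 kcal/mol, four in five from +3.4 kcal/mol to +5.6 kcal/mol; where no class is known, add 4.5 kcal/mol to the electronic reaction energy and keep a margin of 1.1 kcal/mol. That margin comes from the classes counted, most of them cycloadditions, and holds less often outside them. Among 231 counted steps of this class the median correction is +4.7 kcal/mol; +3.9 kcal/mol to +5.1 kcal/mol holds four in five; the step told here stands at the upper end of that range. On a further step of the class the estimate of the reaction energy with zero-point energy is its electronic reaction energy plus 4.7 kcal/mol, give or take 0.8 kcal/mol, that range's farthest reach from its median; the two margins come from how far the corrections scatter; the error of the level itself is in neither. For this step the count of molecules alone leads to -77.7 kcal/mol, the calculation to -77.1 kcal/mol: a gap of 0.6 kcal/mol, inside the count's margin of 1.1 kcal/mol. The class's rule on this step: -82.2 kcal/mol plus 4.7 kcal/mol gives -77.5 kcal/mol, 0.4 kcal/mol from the computed -77.1 kcal/mol, inside the class's margin of 0.8 kcal/mol; here the class's rule comes nearer.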